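`C=[CH:3][C:7](O)(O)[NH:8][CH:1]=O`

Which bonds have to be made and broken among C1, C3, C7 and N8 in `C=[CH:3][C:7](O)(O)[NH:8][CH:1]=O>>O[C:7](O)=[NH:8].C=[CH:3][CH:1]=O`? A carbon-carbon bond forms, a carbon-carbon bond breaks, a carbon-nitrogen bond breaks and a carbon-nitrogen single bond becomes a double bond: this pattern the step shares with the other members of its class, steps that start from one molecule, all from two public data sets, all recomputed at one level. For the class it counts which bonds change and which of them share an atom, nothing else in the molecule; no member has more than 10 non-hydrogen atoms. Now read the one molecule on the left, atom by atom, and you will see what this means here. What sits at C7? Two hydroxyl groups, the carbon C3 and the nitrogen N8, all through single bonds. And C3? It is the inner carbon of a vinyl group: it bears one hydrogen and a double bond to a methylene end. N8 bears one hydrogen and links C7 to C1, and C1 is a formyl carbon, with its own hydrogen and a double bond to oxygen. How many bonds form? One: C1-C3 forms, between the formyl carbon and the inner vinyl carbon. How many break? Two: C7-C3 breaks, and N8-C1 breaks. C7-N8 rises to a double bond. At the saddle point, C1, C3, C7 and N8 form a ring of four atoms. What do you get at the end? Two molecules: `[NH:8]=[C:7](O)O`, where C7 bears two hydroxyl groups and N8, and `C=[CH:3][CH:1]=O`, where C1 bears the vinyl group, a hydrogen and an oxygen. In this class one molecule passes through the saddle point; its barriers here are measured from the minimum at the reactant end of the path, at B3LYP-D3(BJ)/def2-SVP, on that level's own geometries and harmonic frequencies, the gas ideal at 1 atm, 298.15 K. To reach a free energy of activation the electronic barrier is corrected for zero-point energy, for thermal enthalpy and, through minus the temperature times its change, for entropy. The electronic barrier of this step, 76.6 kcal/mol, becomes 75.1 kcal/mol in free energy: the correction amounts to -1.5 kcal/mol. 151 steps counted for the class: a median correction of -3.0 kcal/mol, four in five between -4.1 kcal/mol and -1.5 kcal/mol; this step's correction lies at the upper end of that range. On a further step of the class take 3.0 kcal/mol off the electronic barrier and keep a margin of 1.5 kcal/mol: that held in at least four of five counted steps. The rule's answer for this step is 73.6 kcal/mol, the calculated barrier 75.1 kcal/mol; they part by 1.5 kcal/mol: inside the margin.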